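`COc1ccc(/[CH:4]=[N+:7](/C)[O-:8])cc1.C1[CH:1]=[CH:2]1`

Read from the drawing, C4 bears one hydrogen and a phenyl ring with a methoxy group para to it, N7 bears a methyl group, and the alkene carbons C1 and C2 each bear one hydrogen and share a methylene group: `COc1ccc(/[CH:4]=[N+:7](/C)[O-:8])cc1.C1[CH:1]=[CH:2]1>>COc1ccc([C@@H:4]2[N:7](C)[O:8][C@@H:2]3C[C@H:1]23)cc1`.

The step drawn here, read from left to right, is a 1,3-dipolar cycloaddition of a nitrone to an alkene.

The aryl-bearing molecule is the nitrone: C4 is double-bonded to N7, N7 carries a formal positive charge, and O8, single-bonded to N7, carries a formal negative charge. The alkene is cyclopropene, a three-membered carbon ring in which C1 and C2 are joined by the double bond and the third ring member is the methylene carbon. The product is one neutral bicyclic molecule. Two bonds are new in it: C4-C1 joins the aryl-bearing carbon to one alkene carbon, and O8-C2 joins the nitrone oxygen to the other. No bond breaks as drawn. C4-N7 drops to a single bond, and C1-C2 drops to a single bond. The formal charges on N7 and O8 are absent from the product. The new ring holds five atoms, in the sequence C4, N7, O8, C2, C1, and is an isoxazolidine. It shares the edge between C1 and C2 with a cyclopropane ring, whose third member is the methylene carbon. C4, C1 and C2 are stereocentres in the product, each drawn with a defined configuration.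

Electronic energies in the gas phase are used throughout; one set of geometries, optimised at B3LYP-D3(BJ)/def2-SVP, serves both levels; a reaction energy is the difference between the separate, relaxed molecules of the two sides. This step's reaction energy is -42.1 kcal/mol at B3LYP/def2-SVP and -49.1 kcal/mol at B3LYP-D3(BJ)/def2-SVP: a shift of -7.0 kcal/mol. Within the class, over 482 counted steps, the shift has a median of -7.4 kcal/mol, eight of ten from -9.0 kcal/mol to -6.1 kcal/mol; among those counted, this step lies inside that span. For a further step of this class, its reaction energy at B3LYP/def2-SVP less 7.4 kcal/mol stands for the one at B3LYP-D3(BJ)/def2-SVP, give or take 1.6 kcal/mol (how far that span reaches from its median); the margin is on the shift between the two levels alone, not on how accurate either level is. Applied to this step, the rule turns -42.1 kcal/mol into -49.5 kcal/mol (less 7.4 kcal/mol), against -49.1 kcal/mol at B3LYP-D3(BJ)/def2-SVP; the difference, 0.4 kcal/mol, is inside the margin.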